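`C[N:4]=[N+:2]=[N-:3].C[C:6]1=[C:7](C)C(=O)OC1=O>>C[N:4]1[N:2]=[N:3][C@:7]2(C)C(=O)OC(=O)[C@:6]12C`

`C=C[N:4]=[N+:2]=[N-:3].C[C:6]1=[C:7](C)C(=O)OC1=O>>C=C[N:4]1[N:2]=[N:3][C@:7]2(C)C(=O)OC(=O)[C@:6]12C`

Read from left to right, both reactions drawn here are of one class: each is a 1,3-dipolar cycloaddition of an azide to an alkene.

The single change between the two structures is the group on N4: the methyl member carries a methyl group there, the vinyl member a vinyl group, and every other atom of the drawings is the same. Each azide is a chain of three nitrogen atoms, N4, N2 and N3, with a formal positive charge on the central N2 and a formal negative charge on the terminal N3. The partner in both members is one molecule, a five-membered cyclic anhydride whose ring holds the double bond C6-C7; C6 and C7 each bear a methyl group and a carbonyl carbon, and the two carbonyl carbons are linked through the ring oxygen. In both members two bonds form, N4-C6 and N3-C7. No bond breaks in the drawing: N4-N2 drops to a single bond and C6-C7 drops to a single bond. N4 is thus an atom that acquires a new bond, and the changed group sits directly on it. The vinyl group's carbon-carbon double bond is drawn unchanged in the product. Each product is a bicycle: a five-membered triazoline ring of N4, N2, N3, C7 and C6, fused to the anhydride ring through C6-C7.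

Each structure is the one optimised at B3LYP-D3(BJ)/def2-SVP, whatever the level of its energy; all barriers here are electronic energies in the gas phase; a barrier means, for both members, the height above the separated molecules; a gap is called only where it is larger than 1.0 kcal/mol.

The methyl member comes to a barrier of 20.4 kcal/mol at M06-2X/def2-TZVP, the vinyl member to one of 23.2 kcal/mol: the methyl member has the lower barrier, by 2.8 kcal/mol.

The methyl member's barrier stands at 17.7 kcal/mol and the vinyl member's at 20.2 kcal/mol at ωB97M-V/def2-TZVP, a gap of 2.5 kcal/mol with the methyl member as the lower.

With the change of level the methyl member's barrier moves by -2.7 kcal/mol and the vinyl member's by -3.0 kcal/mol; the gap, the vinyl member's barrier less the methyl member's, goes from +2.8 kcal/mol to +2.5 kcal/mol: a move of 0.3 kcal/mol.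

Over 837 counted pairs, made of 758 reactions of this class, a single barrier moves by a median of 2.3 kcal/mol, the gap of a pair by a median of 0.2 kcal/mol, signs left aside; eight of ten gaps stay within 0.4 kcal/mol; where the gap is called at M06-2X/def2-TZVP, in 483 pairs, the order holds at ωB97M-V/def2-TZVP in 451, turns in none and is too close to call in 32; this pair is among those counted.

Where a further pair of the class comes in, the gap at M06-2X/def2-TZVP stands for the gap at ωB97M-V/def2-TZVP, give or take 0.4 kcal/mol in eight cases of ten; a barrier by itself moves by 2.3 kcal/mol in the median, at least twice as far as a gap (0.2 kcal/mol); what is counted is what the change of level does to a pair's gap, not the error of either level.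

For this pair the gap's move is 0.3 kcal/mol: within the 0.4 kcal/mol that covers eight cases of ten; and the order stands: the lower barrier is the methyl member's at M06-2X/def2-TZVP and at ωB97M-V/def2-TZVP.

How often such an estimate holds was counted on some computed cases of the class; for further cases it may hold less often.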